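`C[CH:6]=[N+:9]=[N-:5].COB(OC)[C:4]#[CH:8]`

Bonds to be made: C6-C8 forms and N5-C4 forms. Those are the two new bonds, and nothing in the drawing breaks outright. The partners are `C[CH:6]=[N+:9]=[N-:5]`, where C6 carries a methyl group and a hydrogen and N5 is the terminal nitrogen with the formal negative charge, and `COB(OC)[C:4]#[CH:8]`, where C4 carries the boron with its two methoxy groups and C8 is the terminal carbon with the hydrogen. The carbon end of the first partner goes to the unsubstituted alkyne carbon, the nitrogen end to the boron-bearing one. In the drawing C6-N9 drops to a single bond, and C8-C4 goes from a triple bond to a double bond. The product is `COB(OC)[C:4]1=[CH:8][C@H:6](C)[N:9]=[N:5]1`, with C6 now a stereocentre. At the saddle point the reacting atoms C6, N9, N5, C4 and C8 form a ring of five atoms.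

The saddle point and the minima on both sides of it were optimised at B3LYP-D3(BJ)/def2-SVP; all other levels are single points on those structures. Note to self on conventions: barriers are counted from the complex of the two partners; unless something else is named they are given in electronic energy, in the gas phase, at B3LYP-D3(BJ)/def2-SVP.

Questions for these notes: by how much does the barrier differ when the energy is taken at another level, and which way?

Shifts, starting with the same functional name. Set against B3LYP-D3(BJ)/def2-SVP, B3LYP/def2-SVP//B3LYP-D3(BJ)/def2-SVP raises the barrier, counted from the complex of the two partners, by 1.7 kcal/mol, both in electronic energy in the gas phase. Next in my order, set against B3LYP-D3(BJ)/def2-SVP, M06-2X/6-31G(d)//B3LYP-D3(BJ)/def2-SVP raises the barrier, counted from the complex of the two partners, by 1.8 kcal/mol, both in electronic energy in the gas phase. Then the three levels whose names begin alike. Set against B3LYP-D3(BJ)/def2-SVP, ωB97X-D/def2-SVP//B3LYP-D3(BJ)/def2-SVP raises the barrier, counted from the complex of the two partners, by 2.6 kcal/mol, both in electronic energy in the gas phase. Set against B3LYP-D3(BJ)/def2-SVP, ωB97X-D/6-311+G(d,p)//B3LYP-D3(BJ)/def2-SVP raises the barrier, counted from the complex of the two partners, by 2.4 kcal/mol, both in electronic energy in the gas phase. Set against B3LYP-D3(BJ)/def2-SVP, ωB97M-V/def2-TZVP//B3LYP-D3(BJ)/def2-SVP raises the barrier, counted from the complex of the two partners, by 2.3 kcal/mol, both in electronic energy in the gas phase.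

How high is the barrier itself at each level? For the whole set, keeping the structures of the saddle point and of the minima on both sides as B3LYP-D3(BJ)/def2-SVP gave them, the barrier in electronic energy above the complex of the two partners in the gas phase is 11.5 kcal/mol at B3LYP-D3(BJ)/def2-SVP, 13.2 kcal/mol at B3LYP/def2-SVP, 13.4 kcal/mol at M06-2X/6-31G(d), 13.8 kcal/mol at ωB97M-V/def2-TZVP, 13.9 kcal/mol at ωB97X-D/6-311+G(d,p) and 14.1 kcal/mol at ωB97X-D/def2-SVP.

What about the energy of the step from end to end? The geometry's own level yields a reaction energy of -46.5 kcal/mol in electronic energy between the minima at the two ends of the path at B3LYP-D3(BJ)/def2-SVP in the gas phase. The next entry is a reaction energy of -45.6 kcal/mol in electronic energy between the minima at the two ends of the path at B3LYP/def2-SVP//B3LYP-D3(BJ)/def2-SVP in the gas phase. After that I have a reaction energy of -51.9 kcal/mol in electronic energy between the minima at the two ends of the path at M06-2X/6-31G(d)//B3LYP-D3(BJ)/def2-SVP in the gas phase. The remaining three begin with a reaction energy of -53.0 kcal/mol in electronic energy between the minima at the two ends of the path at ωB97X-D/def2-SVP//B3LYP-D3(BJ)/def2-SVP in the gas phase. Then comes a reaction energy of -50.8 kcal/mol in electronic energy between the minima at the two ends of the path at ωB97X-D/6-311+G(d,p)//B3LYP-D3(BJ)/def2-SVP in the gas phase. The closing entry is a reaction energy of -49.6 kcal/mol in electronic energy between the minima at the two ends of the path at ωB97M-V/def2-TZVP//B3LYP-D3(BJ)/def2-SVP in the gas phase.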